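`N/[CH:3]=[CH:5]/[C:7](O)=[O:1]`

Both reactions start from the same chain: an amino group on C3, a double bond between C3 and C5, a single bond from C5 to C7, and a double bond from C7 to O1. Both also end in the same kind of product, a ring of four atoms made of C3, O1, C7 and C5, with the amino group still on C3. C3-O1 is the one new bond. Along the way C3-C5 drops to a single bond, C7-O1 drops to a single bond, and C7-C5 rises to a double bond.

What differs is the group on C7: the hydroxy member, `N/[CH:3]=[CH:5]/[C:7](O)=[O:1]>>N[C@H:3]1[O:1][C:7](O)=[CH:5]1`, carries a hydroxy group there, and the hydrogen member, `N/[CH:3]=[CH:5]/[CH:7]=[O:1]>>N[CH:3]1[O:1][CH:7]=[CH:5]1`, carries a hydrogen. The varied group sits directly on one of the reacting atoms. C7 keeps the same number of neighbours, yet two of its bonds change order, and it is bonded directly to O1, the atom that takes up the new bond. What does exchanging hydrogen for hydroxy at this position do to the barrier? Does the new bond stand at the same point at the two transition states? And where does each step end?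

Barriers are counted from the minimum at the reactant end of the path; unless something else is named they are given in electronic energy, in the gas phase, at ωB97M-V/def2-TZVP//B3LYP-D3(BJ)/def2-SVP. For this pair, from the hydrogen member to the hydroxy member the barrier in electronic energy above the minimum at the reactant end of the path at ωB97M-V/def2-TZVP//B3LYP-D3(BJ)/def2-SVP in the gas phase goes up by 5.4 kcal/mol, from 35.7 kcal/mol to 41.1 kcal/mol.

The transition states come next, one member beside the other, and the bond to look at is C3-O1, the one that closes onto the oxygen of the varied carbon. By bond order is meant the Wiberg bond order in the IAO basis, at B3LYP-D3(BJ)/def2-SVP. How far has that bond come at each saddle point? In the calculation, the share of its change in bond order that C3-O1 has made at the transition state of the hydrogen member, 52%, is smaller than that at the transition state of the hydroxy member, 62%. Where does each saddle point stand between the two ends of the path? On the computed paths, the transition state of the hydroxy member is late, and the transition state of the hydrogen member is central.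

Now the ring itself, set against the open chain from which it closes. The calculation finds that the reaction energy in electronic energy between the minima at the two ends of the path at ωB97M-V/def2-TZVP//B3LYP-D3(BJ)/def2-SVP in the gas phase for the hydroxy member, 37.3 kcal/mol, is higher than that for the hydrogen member, 28.1 kcal/mol.

Back at the saddle points, how long is the forming bond? In the optimised structures, C3-O1 at the transition state of the hydrogen member, 1.94 Å, is longer than that bond at the transition state of the hydroxy member, 1.87 Å. Does that distance go along with the barrier here?

In this pair the lower barrier in electronic energy above the minimum at the reactant end of the path at ωB97M-V/def2-TZVP//B3LYP-D3(BJ)/def2-SVP in the gas phase goes with the longer C3-O1 distance at the transition state.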